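Which bonds change in the step `CN(C)C(=O)[C@H:2]1[CH2:5][C:4](=O)[N:6]1C>>CN(C)C(=O)[CH:2]=[CH2:5].C[N:6]=[C:4]=O`, and how high is its barrier?

C2 carries one hydrogen and the dimethylamide group, joined through that group's carbonyl carbon. Its two ring neighbours are N6 and C5. N6 carries a methyl group, C4 is a carbonyl carbon, and C5 is a methylene that links C2 to C4. The reactant is therefore a lactam with a four-membered ring of three carbons and one nitrogen, and N6-C4 is its amide bond. C2 is the one stereocentre as drawn, and no atom carries a formal charge in any of the three structures.

Now the right-hand side. One product, `[CH2:5]=[CH:2]C(=O)N(C)C`, holds C2 and C5 as an alkene, and the dimethylamide group still stands on C2. The other product, methyl isocyanate `C[N:6]=[C:4]=O`, holds N6 and C4, with the methyl group still on N6 and the oxygen still on C4. The ring atoms are bonded in the sequence C2, C5, C4, N6 and back to C2. C5-C4 and C2-N6 are opposite sides of the ring: C5-C4 breaks and C2-N6 breaks. The other two sides stay joined: C5-C2 rises to a double bond and N6-C4 rises to a double bond. Read from right to left, the same equation adds the alkene across the nitrogen-carbon double bond of the isocyanate. In the optimised transition state of this step, the carbonyl of the dimethylamide group is s-cis to the forming C5-C2 double bond.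

Energies are electronic, at B3LYP-D3(BJ)/def2-SVP; the barrier is counted from the minimum at the reactant end of the path; each number in a solvent rests on single points at the gas-phase geometries and is set against the gas phase; 0.5 kcal/mol or less counts as about the same. For this cleavage of the ring the calculation gives a barrier of 53.7 kcal/mol in the gas phase. The saddle point in question lies between the intact ring `CN(C)C(=O)[C@H:2]1[CH2:5][C:4](=O)[N:6]1C` and the pair of fragments. Acetonitrile raises the barrier by 2.3 kcal/mol in the conductor-like model and raises it by 2.2 kcal/mol in SMD. Toluene raises the barrier by 1.2 kcal/mol in the conductor-like model and raises it by 1.3 kcal/mol in SMD. The oxygen on C4 ends up in the isocyanate, and the carbonyl of the dimethylamide group is drawn unchanged in the alkene. In the conductor-like model the barrier comes out 1.1 kcal/mol higher in acetonitrile than in toluene. The charges are IAO charges. The labelled atoms as drawn are C2, C5, C4 and N6, the atoms of the ring, and at them C5-C4 breaks, C2-N6 breaks, C5-C2 rises to a double bond and N6-C4 rises to a double bond. Signs aside, the labelled atoms bear 0.26 e more charge at the transition state than at the reactant end of the path. Of every 100 steps computed alike whose labelled atoms bear over 0.10 e more charge, signs aside, at the transition state, acetonitrile in the conductor-like model lowers the barrier in 64, leaves it about the same in 20 and raises it in 16: this step is one of the 16 with the higher barrier; in SMD acetonitrile raises this step's barrier.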